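On seeing `COC(=O)C[N+:1](=[CH2:7])[O-:6].CC(=O)O[CH:5]=[CH2:4]>>COC(=O)C[N:1]1[CH2:7][CH2:4][C@@H:5](OC(C)=O)[O:6]1`, the forecaster thought that the unsubstituted carbon C7 should be unusually electrophilic and open to attack. The step drawn here, read from left to right, is a 1,3-dipolar cycloaddition of a nitrone to an alkene. Partner A is `[CH2:7]=[N+:1]([O-:6])CC(=O)OC`, which bears N1, O6 and C7, and partner B is `[CH2:4]=[CH:5]OC(C)=O`, which bears C4 and C5. As drawn, C7 carries two hydrogens and a double bond to N1, N1 bears a formal positive charge and O6 a formal negative charge. C4 is the terminal methylene of the alkene, and C5 carries the acetoxy group. A methylene bearing the ester group stands on N1. The new bonds C7-C4 and O6-C5 form in the same step, and the product is drawn with a five-membered ring of N1, C7, C4, C5 and O6. In the product C7-N1 drops to a single bond, and C4-C5 drops to a single bond as well.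

The forecaster reasoned that the ester group should withdraw electron density through N1 and lower the acceptor orbital of the dipole. It reasoned that the acetate oxygen on C5 should push density toward C4. The main interaction should then be attack of the nucleophilic carbon C4 on C7. It thought that the acetate oxygen should stabilise developing positive character on C5. The forecaster inferred from this an uneven transition state with C7-C4 short and O6-C5 still long. The forecaster expected an electronic barrier of moderate height from the activation of both partners. It also reasoned that freezing two molecules into one ring-shaped geometry should carry a cost in free energy. The forecaster concluded that both forming bonds should remain far from their final lengths at the saddle point. It inferred that the transition state should lie early.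

The path treated here is the exo one. The path runs in one stage, through a transition state with a single imaginary frequency of 389i cm-1. The optimised structure has C7-C4 measuring 2.17 Å at the transition state. The forecast of 2.15 Å for C7-C4 came out 0.02 Å too short, which counts as a hit. The second contact of the ring shows O6-C5 measuring 2.20 Å. The forecast of 2.40 Å for O6-C5 came out 0.20 Å too long. The finished ring, at the other end of the path, has C7-C4 measuring 1.53 Å at the product end of the path and O6-C5 measuring 1.40 Å. In the motion across the saddle point, of the stretching of the two forming bonds in the imaginary mode, C7-C4 makes up 72%.

How far have the bonds come at the saddle point? Bond orders are Wiberg bond orders in the IAO basis and charges are IAO charges, at B3LYP-D3(BJ)/def2-SVP. The bond order of C7-C4 at the transition state, 0.39, is larger than that of O6-C5, 0.28. Of the bonds already in place, the same structure shows a C7-N1 bond order of 1.38 at the transition state, an N1-O6 bond order of 1.20 and a C4-C5 bond order of 1.52. C7-C4 has covered 39% of the way to its product bond order, and O6-C5 has covered 29% of the way to its product bond order. The two forming bonds have made 34% of their change in bond order on average. The blind forecast that the transition state would be early holds: the saddle point is early.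

Turning to energies, unless the sentence names something else, read every energy as free energy (harmonic, 1 M) at ωB97M-V/def2-TZVP on geometries from B3LYP-D3(BJ)/def2-SVP in the gas phase and every barrier as measured from the complex of the two partners. Between the frontier orbitals of the two partners, the gap from the HOMO of partner B to the LUMO of partner A at B3LYP-D3(BJ)/def2-SVP, 6.3 eV, is larger than the gap from the HOMO of partner A to the LUMO of partner B at B3LYP-D3(BJ)/def2-SVP, 5.6 eV. Judged by these gaps at this level, the guess that the alkene would be the nucleophile in the main interaction does not hold. Bringing each partner to its geometry at the saddle point has a price, and the electronic distortion energy of partner B at B3LYP-D3(BJ)/def2-SVP in the gas phase, 6.5 kcal/mol, is smaller than that of partner A, 13.4 kcal/mol. Set against that price stands an electronic interaction energy of -16.0 kcal/mol between the two distorted partners at the transition state at B3LYP-D3(BJ)/def2-SVP in the gas phase. The 13.4 kcal/mol of electronic energy to distort partner A, the 6.5 kcal/mol of electronic energy to distort partner B and the electronic interaction energy of -16.0 kcal/mol between them add up to the barrier of 3.9 kcal/mol in electronic energy above the separated molecules at B3LYP-D3(BJ)/def2-SVP in the gas phase. The step as a whole carries a reaction energy of -31.4 kcal/mol at ωB97M-V/def2-TZVP//B3LYP-D3(BJ)/def2-SVP in the gas phase, in free energy (harmonic, 1 M), between the minima at the two ends of the path. The climb to the saddle point comes out as a barrier of 17.4 kcal/mol at ωB97M-V/def2-TZVP//B3LYP-D3(BJ)/def2-SVP in the gas phase, in free energy (harmonic, 1 M), above the complex of the two partners. The blind forecast of 21.0 kcal/mol for the barrier in free energy (harmonic, 1 M) above the complex of the two partners at ωB97M-V/def2-TZVP//B3LYP-D3(BJ)/def2-SVP in the gas phase came out 3.6 kcal/mol too high.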